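`C[CH2:6][OH:7].CC(C)OC[C:2](C)=[O:3]>>C[CH:6]=[O:7].CC(C)OC[C@H:2](C)[OH:3]`

`C[CH2:6][OH:7].COC(=O)OC[C:2](C)=[O:3]>>C[CH:6]=[O:7].COC(=O)OC[C@H:2](C)[OH:3]`

The two reactions drawn here belong to one class: read from left to right, each is an uncatalysed transfer of two hydrogens from an alcohol to a carbonyl group.

The single change between the two structures is the group on the ketone's methylene carbon: an isopropoxy group in the isopropoxy member, a methoxycarbonyloxy group in the methoxycarbonyloxy member. In both members the alcohol is ethanol, with C6 as its carbinol carbon and O7 as its oxygen. The partner in each is a methyl ketone, with C2 as the carbonyl carbon and O3 as the carbonyl oxygen. Ethanol hands over two hydrogens, H6 from C6 and H7 from O7. So H6-C2 and H7-O3 form, while H6-C6 and O7-H7 break. C6-O7 rises to a double bond, and C2-O3 drops to a single bond. Now the position of the changed group: it hangs by an oxygen on the methylene carbon, and that carbon is bonded to C2. The group therefore stands next to a reacting atom, on a carbon that is itself outside the bond changes. In the isopropoxy member that oxygen is an ether link; in the methoxycarbonyloxy member it belongs to a methyl carbonate. The products are acetaldehyde, from ethanol, and a secondary alcohol, in which C2 carries the former H6 and O3 carries the former H7. C2 is drawn as a stereocentre there.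

A gap is called only where it is larger than 1.0 kcal/mol; the numbers compared are barriers at B3LYP-D3(BJ)/def2-SVP in the gas phase; either member's barrier starts from the separated molecules; both kinds of energy rest on the geometries computed at B3LYP-D3(BJ)/def2-SVP, and the harmonic frequencies are computed there too; 298.15 K and 1 atm, ideal gas, are the conditions of the free energies; from two separated molecules a barrier in free energy also counts the free motion that is lost when the two move as one at the saddle point, which the electronic energy leaves out.

For the isopropoxy member the barrier in electronic energy is 18.8 kcal/mol, for the methoxycarbonyloxy member it is 20.1 kcal/mol: the isopropoxy member has the lower barrier, by 1.3 kcal/mol.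

The isopropoxy member comes to a barrier of 29.3 kcal/mol in free energy, the methoxycarbonyloxy member to one of 29.7 kcal/mol; with 0.4 kcal/mol between the two, the barriers are too close to call.

From electronic energy to free energy the isopropoxy member's barrier moves by +10.5 kcal/mol and the methoxycarbonyloxy member's by +9.6 kcal/mol: the gap (the methoxycarbonyloxy member's barrier less the isopropoxy member's) goes from +1.3 kcal/mol to +0.4 kcal/mol and so moves by 0.9 kcal/mol.

Taking the counted pairs of the class together, 251 pairs of 227 reactions, a gap moves by 0.5 kcal/mol in the median where a barrier moves by 9.8 kcal/mol (sizes alone), and by 0.9 kcal/mol or less in eight pairs of ten; the order that is called in electronic energy, in 135 pairs, stands in free energy in 109, is turned round in none and is too close to call in 26; the count takes in this pair too.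

As for a further pair of this class, the gap in electronic energy stands for the gap in free energy, give or take 0.9 kcal/mol in eight cases of ten; the barriers themselves move at least twice as far: 9.8 kcal/mol in the median against 0.5 kcal/mol; these numbers are on the change of the kind of energy alone, not on how true the harmonic treatment is.

The gap of this pair moves by 0.9 kcal/mol, which lies within the 0.9 kcal/mol that covers eight cases of ten; the pair's order, called in electronic energy, comes too close to call in free energy.

How often such an estimate holds was counted on some computed cases of the class; for further cases it may hold less often.

B3LYP-D3(BJ)/def2-SVP puts the electronic barriers too low: on the same geometries ωB97M-V/def2-TZVP gives 27.9 kcal/mol for the isopropoxy member and 28.9 kcal/mol for the methoxycarbonyloxy member.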